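`C[SiH:3](C)[O:2]/[CH:7]=[CH:4]\[C:6](C1OCCO1)=[O:8]`

Starting from what is drawn at the reacting atoms: Si3 carries two methyl groups and one hydrogen, C6 carries a cyclic acetal, and C7 and C4 each carry one hydrogen. The whole step as drawn: `C[SiH:3](C)[O:2]/[CH:7]=[CH:4]\[C:6](C1OCCO1)=[O:8]>>C[SiH:3](C)[O:8]/[C:6](C1OCCO1)=[CH:4]\[CH:7]=[O:2]`. The step drawn here, read from left to right, is a 1,5-shift of a silyl group between the two oxygens of a silyl enol ether of a 1,3-dicarbonyl compound.

Reactant to begin with. Silicon sits on O2, O2 sits on C7, and C7 is joined by a double bond to C4. C4 is joined by a single bond to C6, and C6 is a ketone carbon with O8 as its carbonyl oxygen. That makes a chain of five atoms, O2, C7, C4, C6 and O8, with the silyl group at one end and a free carbonyl oxygen at the other.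

Now the product. Silicon sits on O8, and the double bond between carbons runs from C6 to C4. C7 is an aldehyde carbon with O2 as its carbonyl oxygen, and it still has its one hydrogen. C6 still carries the acetal.

Bond by bond, for later reference. O8-Si3 forms and O2-Si3 breaks. No other bond is made or lost in the drawing. The remaining four bonds of the chain change order. C6-C4 rises to a double bond, and C7-O2 rises to a double bond. O8-C6 drops to a single bond, and C4-C7 drops to a single bond.

What stays put: silicon keeps its two methyl groups and its hydrogen, and the three chain carbons stay joined in the same sequence. The acetal is a five-membered ring of three carbons and two oxygens. Its carbon between those two oxygens is the atom bonded to C6, and none of the ring's bonds is on the list of changes.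

Stereo as drawn: in the reactant, O2 and C6 stand on the same side of the double bond between C7 and C4. In the product, O8 and C7 stand on the same side of the double bond between C6 and C4.

The two ends of the chain differ, with a hydrogen on C7 and the acetal on C6, so reactant and product are different molecules: a ketone on the left of the arrow, an aldehyde on the right.

Counted from the minimum at the reactant end of the path, the energies are electronic, at B3LYP-D3(BJ)/def2-SVP in the gas phase; how far a bond has come is measured by the share made of its change in Wiberg bond order from end to end of the path. 7.6 kcal/mol is the barrier, -2.0 kcal/mol the reaction energy. At the saddle point O8-Si3 measures 1.95 Å (bond order 0.44) and O2-Si3 measures 1.92 Å (bond order 0.46). There the two forming and breaking bonds have come 47% of their way on the mean; in its class, 31 steps computed alike, the median is 50% and eight of ten lie between 49% and 50%: this step lies under the lower end of that span. Cut in two at their median reaction energy, +0.7 kcal/mol, these steps stand so: the less uphill half has its saddle points at a median of 49%, the other half at 50%: within a point of each other: in this class the two halves do not part; this step is of the less uphill half. From class to class: of the 159 classes computed alike, the third whose median reaction energies are the most downhill (-108.0 kcal/mol to -34.6 kcal/mol) has its classes' saddle points at a median of 26%, the middle third 39%, the third at the uphill end (-9.5 kcal/mol to +38.3 kcal/mol) 51%; this step's class, at +0.7 kcal/mol, is of the last third; for related steps textbooks know this direction, the more downhill the earlier the saddle point, as the Hammond postulate. Eight of ten or more of the steps of this step's class keep within one point of its median; allow for as much on a next step of the class.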